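Two trifluoromethyl groups sit on one end of the ketene in `O=[C:2]=[C:3](C(F)(F)F)C(F)(F)F.[CH:5]#[CH:4]>>O=[C:2]1[C:3](C(F)(F)F)(C(F)(F)F)[CH:4]=[CH:5]1`, on the atom labelled C3, and the oxygen sits on its neighbour C2. C2 stands between C3 and the oxygen, with a double bond to each, and it bears no other group. C3 has no hydrogen, and its two remaining bonds go to the carbons of the trifluoromethyl groups. The other partner is acetylene, whose carbons C4 and C5 each bear one hydrogen and share a triple bond. Acetylene is symmetric as drawn, so its two ends give this pair a single possible product. No species in the scheme carries a formal charge.

Now follow the bonds from the two partners to the product. C3-C4 forms and C2-C5 forms in the same step, so a ring closes through C2, C3, C4 and C5. The product is a four-membered ring of carbon atoms. C3-C2, a double bond in the ketene, drops to a single bond. C5-C4, a triple bond in acetylene, stands as a double bond in the product. The ring keeps the oxygen on C2 as a carbonyl group, carries both trifluoromethyl groups on C3, and holds one hydrogen on each of C4 and C5. C3 has four carbon neighbours in the product. No hydrogen moves and, as drawn, no bond breaks outright.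

Each number in a solvent rests on single points at the gas-phase geometries, in electronic energy at B3LYP-D3(BJ)/def2-SVP, and is set against the gas phase; the barrier is counted from the complex of the two partners; up to 0.5 kcal/mol counts as about the same. For this cycloaddition the calculation finds a barrier of 31.1 kcal/mol in the gas phase. The conductor-like model lowers the barrier by 5.4 kcal/mol in acetonitrile and lowers it by 2.8 kcal/mol in toluene. SMD lowers the barrier by 6.9 kcal/mol in acetonitrile and lowers it by 4.1 kcal/mol in toluene. For acetonitrile SMD leaves the barrier 1.5 kcal/mol below the conductor-like model's, the larger of the two gaps between the models. The trifluoromethyl groups stay on C3 on both sides of the step as drawn. The charges are IAO charges. The labelled atoms are C2 and C3 of the ketene and C4 and C5 of acetylene; at them C3-C4 and C2-C5 form, C3-C2 drops to a single bond, and C5-C4 passes from a triple bond to a double bond. Signs aside, the labelled atoms bear 0.43 e less charge at the transition state than at the reactant end of the path. Take 100 steps computed alike whose labelled atoms bear over 0.10 e less charge, signs aside, at the transition state: acetonitrile in the conductor-like model lowers the barrier in 31 of them, leaves it about the same in 35 and raises it in 34; this step is among the 31 with the lower barrier; in SMD acetonitrile lowers this step's barrier.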